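`C[CH2:6][OH:5].FC(F)(F)[C:9](c1ccccc1Cl)=[O:7]>>C[CH:6]=[O:5].FC(F)(F)[C@H:9](c1ccccc1Cl)[OH:7]`

`C[CH2:6][OH:5].FC(F)(F)[C:9](C1OCCO1)=[O:7]>>C[CH:6]=[O:5].FC(F)(F)[C@H:9](C1OCCO1)[OH:7]`

The two reactions drawn here belong to one class: read from left to right, each is an uncatalysed transfer of two hydrogens from an alcohol to a carbonyl group.

The single change between the two structures is the group on C9. The 2-chlorophenyl member carries there a benzene ring with a chlorine on the ring carbon next to the point of attachment. The 1,3-dioxolan-2-yl member carries a saturated five-membered ring with two oxygens, attached through the carbon that stands between them. The rest of the drawing is the same in both members. One partner is ethanol, in which C6 bears a methyl group, O5 and H6, and O5 bears H5. The other partner is a ketone: C9 is double-bonded to O7 and also bears a trifluoromethyl group. H6-C9 forms and H6-C6 breaks, which carries H6 from C6 to C9. H5-O7 forms and O5-H5 breaks, which carries H5 from O5 to O7. C6-O5 rises to a double bond, and C9-O7 drops to a single bond. The varied group therefore sits directly on an atom that gains a bond, and none of the bonds inside either ring forms or breaks. The products are acetaldehyde, whose carbonyl group is C6 and O5, and a secondary alcohol with O7 as its hydroxyl oxygen. In that alcohol C9 is a stereocentre, drawn with one configuration.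

The zero of both barriers is the separated molecules; each structure is the one optimised at B3LYP-D3(BJ)/def2-SVP, whatever the level of its energy; the barriers are given in electronic energy, in the gas phase; gaps of 1.0 kcal/mol or less are left uncalled.

At B3LYP/def2-SVP the barrier is 19.3 kcal/mol for the 2-chlorophenyl member and 16.2 kcal/mol for the 1,3-dioxolan-2-yl member; the gap is 3.1 kcal/mol, and the lower barrier is the 1,3-dioxolan-2-yl member's.

The 2-chlorophenyl member comes to a barrier of 12.6 kcal/mol at B3LYP-D3(BJ)/def2-SVP, the 1,3-dioxolan-2-yl member to one of 10.0 kcal/mol: the 1,3-dioxolan-2-yl member has the lower barrier, by 2.6 kcal/mol.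

The change from B3LYP/def2-SVP to B3LYP-D3(BJ)/def2-SVP moves the 2-chlorophenyl member's barrier by -6.7 kcal/mol and the 1,3-dioxolan-2-yl member's by -6.2 kcal/mol; the gap, the 1,3-dioxolan-2-yl member's barrier less the 2-chlorophenyl member's, goes from -3.1 kcal/mol to -2.6 kcal/mol: a move of 0.5 kcal/mol.

Among 271 counted pairs that 267 reactions of the class form, 5.4 kcal/mol is the median size of a barrier's move and 0.6 kcal/mol that of a gap's; eight of ten gaps move by 1.1 kcal/mol or less; the order that is called at B3LYP/def2-SVP, in 164 pairs, stands at B3LYP-D3(BJ)/def2-SVP in 131, is turned round in none and is too close to call in 33; this pair is one of those counted.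

As for a further pair of this class, carry the gap over from B3LYP/def2-SVP to B3LYP-D3(BJ)/def2-SVP unchanged and allow 1.1 kcal/mol, which covers eight cases of ten; a barrier by itself moves by 5.4 kcal/mol in the median, at least twice as far as a gap (0.6 kcal/mol); what is counted is what the change of level does to a pair's gap, not the error of either level.

This pair's gap moves by 0.5 kcal/mol, within the allowance of 1.1 kcal/mol; the order of the two holds, with the 1,3-dioxolan-2-yl member the lower at B3LYP/def2-SVP as at B3LYP-D3(BJ)/def2-SVP.

How often such an estimate holds was counted on some computed cases of the class; for further cases it may hold less often.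

B3LYP-D3(BJ)/def2-SVP puts the barriers too low: on the same geometries ωB97M-V/def2-TZVP gives 22.3 kcal/mol for the 2-chlorophenyl member and 20.1 kcal/mol for the 1,3-dioxolan-2-yl member.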